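`CC(C)c1ccc(-[c:7]2[n:5][s:3][c:2](=O)[o:4]2)o1`

Study notes, for later. C7 carries a furan ring through one of the two furan carbons bonded to the furan oxygen, and the other of those two carbons bears an isopropyl group; C2 carries an exocyclic oxygen by a double bond. The step as drawn: `CC(C)c1ccc(-[c:7]2[n:5][s:3][c:2](=O)[o:4]2)o1>>CC(C)c1ccc([C:7]#[N+:5][S-:3])o1.O=[C:2]=[O:4]`. As drawn, from left to right, this step is a loss of carbon dioxide from a 1,3,4-oxathiazol-2-one to a nitrile sulfide.

The left side is one molecule, and its heterocycle is a five-membered ring holding one oxygen, one sulfur, one nitrogen and two carbons. Inside that ring, C7 is bonded to N5 and O4, N5 to S3, S3 to C2, and C2 to O4. N5, S3 and O4 carry no substituent beyond their ring partners. The molecule has no formal charges. The right side has two molecules. One is the furan-bearing nitrile sulfide, where C7, N5 and S3 are linked in an open chain, with C7-N5 drawn as a triple bond, a formal plus charge on N5 and a formal minus charge on S3. The other is carbon dioxide, made of C2, O4 and the exocyclic oxygen, with C2-O4 drawn as a double bond. C7-O4 breaks and S3-C2 breaks. The product side has no bond between a new pair of atoms.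

Both levels are run on one set of geometries, from B3LYP-D3(BJ)/def2-SVP; by reaction energy is meant the difference between the separate, relaxed molecules of the two sides; electronic energies in the gas phase are used throughout. From B3LYP-D3(BJ)/def2-SVP to ωB97M-V/def2-TZVP this step's reaction energy goes from 13.2 kcal/mol to 21.6 kcal/mol; the shift is +8.4 kcal/mol. For this class (261 counted steps), the median shift is +7.5 kcal/mol, with eight of ten between +6.1 kcal/mol and +9.0 kcal/mol; among those counted, this step lies inside that span. For a further step of this class, add 7.5 kcal/mol to the value at B3LYP-D3(BJ)/def2-SVP, and the result estimates that step's reaction energy at ωB97M-V/def2-TZVP, usually to within 1.5 kcal/mol (how far that span reaches from its median); the margin is on the shift between the two levels alone, not on how accurate either level is. This step by the rule: 13.2 kcal/mol plus 7.5 kcal/mol comes to 20.7 kcal/mol; the calculation at ωB97M-V/def2-TZVP has 21.6 kcal/mol; the difference, 0.9 kcal/mol, is inside the margin.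

How often such an estimate holds was counted on some computed cases of the class; for further cases it may hold less often.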